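`C[N+:8](C)([O-:1])[CH2:5][CH2:2]C=O`

H2-O1 has to be made, and H2-C2 and C5-N8 have to be broken, in the reaction `C[N+:8](C)([O-:1])[CH2:5][CH2:2]C=O>>C[N:8](C)[OH:1].O=C[CH:2]=[CH2:5]`. As drawn, from left to right, this step is a Cope elimination. The reactant is an amine oxide: N8 carries two methyl groups, the oxygen O1 and a three-carbon chain that ends in an aldehyde group. N8 bears a formal positive charge and O1 a formal negative one. Along the chain, C5 is the methylene bonded to N8, and C2 is the next carbon, a methylene that bears H2 and the aldehyde carbon. The product side holds two neutral molecules. One is dimethylhydroxylamine, in which N8 is bonded to two methyl groups and to O1, and O1 bears the former H2. The other is propenal, with the aldehyde group on C2. C2-C5 rises to a double bond, with C5 a terminal methylene and C2 holding one hydrogen. The geometries come from B3LYP-D3(BJ)/def2-SVP and stay the same at both levels; each reaction energy is taken between the separate, relaxed molecules of the two sides; the comparison is of electronic energies in the gas phase. At B3LYP-D3(BJ)/def2-SVP this step's reaction energy is 6.6 kcal/mol; at B3LYP-D3(BJ)/def2-TZVP it is 3.9 kcal/mol: a shift of -2.7 kcal/mol. Over 61 counted steps of this class, shifts run from -4.3 kcal/mol to -2.0 kcal/mol in eight cases of ten, with a median of -3.0 kcal/mol; this step, one of those counted, lies inside that span. As to a further step of the class, the class's rule gives its reaction energy at B3LYP-D3(BJ)/def2-TZVP as the one at B3LYP-D3(BJ)/def2-SVP less 3.0 kcal/mol, give or take 1.3 kcal/mol (how far the span above reaches from its median); the margin is on the shift between the two levels alone, not on how accurate either level is. Applied to this step, the rule turns 6.6 kcal/mol into 3.6 kcal/mol (less 3.0 kcal/mol), against 3.9 kcal/mol at B3LYP-D3(BJ)/def2-TZVP; 0.3 kcal/mol apart, inside the margin.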